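The forecaster pictured an insertion on seeing the two structures: carbon monoxide would slip into a single carbon-nitrogen bond. Partner A is `[C-:7]#[O+:3]`, which bears O3 and C7, and partner B is `C=N[C:2](=C)[NH:6]C`, which bears C2 and N6. In partner B, C2 bears a methylene end through a double bond, a second nitrogen and N6, and N6 bears a methyl group. In the product, C7 stands between C2 and N6 and carries O3 as a carbonyl group. Two bonds form, C7-C2 and N6-C7, and one breaks, N6-C2.

What should such a step cost? With no metal to mediate it, the step should pass through a roughly triangular unit of C2, N6 and C7. The forecaster reasoned that the lone pair on C7 could attack C2 while N6 donated into the emptying orbital on C7. Breaking the carbon-nitrogen bond should be costly, and carbon monoxide was thought to be a poor nucleophile toward a neutral carbon. A strong carbonyl group and a stabilised amide should form at the end, which should keep the barrier from being prohibitive. The forecaster weighed these costs and gains and judged a figure for the barrier from them.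

What should the saddle point look like? The new C7-C2 bond should be only partly made, since C7 would approach from a distance while N6 migrates. The breaking N6-C2 bond should be stretched but not severed, since N6 would have to stay close enough to reach C7 within the triangle. Bond making and bond breaking should be comparably advanced and the exothermicity moderate, so the forecaster concluded that the transition state would be central.

Now the calculation, and with it the height of the climb. For the energies, what follows is electronic energy at M06-2X/def2-TZVP on geometries from B3LYP-D3(BJ)/def2-SVP in the gas phase wherever nothing else is named, with each barrier counted from the complex of the two partners. The path runs in one stage. The computed step has a reaction energy in electronic energy between the minima at the two ends of the path at M06-2X/def2-TZVP//B3LYP-D3(BJ)/def2-SVP in the gas phase that comes to -17.6 kcal/mol. In the calculation, keeping the structures of the saddle point and of the minima on both sides as B3LYP-D3(BJ)/def2-SVP gave them, the barrier in electronic energy above the complex of the two partners in the gas phase is 72.7 kcal/mol at B3LYP-D3(BJ)/def2-SVP, 79.3 kcal/mol at ωB97M-V/def2-TZVP and 78.3 kcal/mol at M06-2X/def2-TZVP. The blind forecast of 48.0 kcal/mol for the barrier in electronic energy above the complex of the two partners at M06-2X/def2-TZVP//B3LYP-D3(BJ)/def2-SVP in the gas phase came out 30.3 kcal/mol too low.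

How is the energy shared between the partners at the saddle point? The electronic distortion energy of partner B at B3LYP-D3(BJ)/def2-SVP in the gas phase, 42.1 kcal/mol, is larger than that of partner A, 4.6 kcal/mol. Beside these stands an electronic interaction energy of 24.6 kcal/mol between the two distorted partners at the transition state at B3LYP-D3(BJ)/def2-SVP in the gas phase.

Which orbitals face each other across the partners? The gap from the HOMO of partner A to the LUMO of partner B at B3LYP-D3(BJ)/def2-SVP, 9.3 eV, is larger than the gap from the HOMO of partner B to the LUMO of partner A at B3LYP-D3(BJ)/def2-SVP, 4.5 eV.

Which way does charge go? Here a convention is needed: the charges are IAO charges and the bond orders are of Wiberg's kind, in the IAO basis, at B3LYP-D3(BJ)/def2-SVP. Partner A has taken up 0.16 e of charge at the transition state. At the nitrogen that moves, the path has -0.33 e on N6 at the reactant end of the path and -0.21 e on N6 at the transition state.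

How long is the carbon-carbon bond that forms? The path ends with C7-C2 at 1.52 Å at the product end of the path, and the saddle point has C7-C2 at 1.73 Å at the transition state. The forecast of 2.05 Å for C7-C2 came out 0.32 Å too long.

How long is the bond that breaks? Next come N6-C2 at 1.39 Å at the reactant end of the path and N6-C2 at 1.66 Å at the transition state. The forecast of 1.85 Å for N6-C2 came out 0.19 Å too long. The remaining bond enters by comparison: N6-C7 at the transition state, 1.59 Å, is shorter than N6-C2, 1.66 Å.

What happens to the carbon-oxygen bond of partner A? The saddle point has C7-O3 with a bond order of 1.92 at the transition state.

Where on the path does the transition state stand? The answer lies in the progress of the bonds. Along the path N6-C7 and C7-C2 change together. C7-C2 stands at 63% of its change in bond order at the transition state, N6-C7 stands at 64% of its change in bond order and N6-C2 stands at 42% of its change in bond order. By this measure bond making runs ahead of bond breaking, where the forecaster had expected the two to be comparably advanced. The three forming and breaking bonds have made 56% of their change in bond order on average, and the saddle point has a synchronicity of 0.88 at the transition state. The blind forecast that the transition state would be central holds: the transition state is central.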